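Two reactions stand side by side: the hydrogen member, `FC(F)(F)[C:3]1=[C:1](C(F)(F)F)[C@@H:8]2O[C@H:4]1[CH:2]=[CH:6]2>>FC(F)(F)[C:3]#[C:1]C(F)(F)F.o1[cH:8][cH:6][cH:2][cH:4]1`, and the 1,3-dioxolan-2-yl member, `FC(F)(F)[C:3]1=[C:1](C(F)(F)F)[C@:8]2(C3OCCO3)O[C@H:4]1[CH:2]=[CH:6]2>>FC(F)(F)[C:3]#[C:1]C(F)(F)F.C1COC([c:8]2o[cH:4][cH:2][cH:6]2)O1`. As drawn, from left to right, either reaction is a retro-Diels-Alder loss of an alkyne from a 7-oxanorbornadiene to a furan.

The single change between the two structures lies at C8: the hydrogen member carries a hydrogen atom on this carbon, and the 1,3-dioxolan-2-yl member carries a 1,3-dioxolan-2-yl group. This group is a saturated five-membered ring with two oxygen atoms, attached through the ring carbon that stands between them. Everything else in the two reactants is the same. C8 and C4 are the bridgehead carbons, and C4 bears a hydrogen atom in both members. One oxygen atom bridges C8 and C4. A second bridge is the C1-C3 double bond, with one trifluoromethyl group on C1 and one on C3. The third bridge runs through C6 and C2, which share a double bond. In both members, C8-C1 and C4-C3 break, and no bond forms between atoms that were unbonded. The changed group is therefore attached directly to an atom that loses a bond. C1 and C3 leave as the alkyne, which has a triple bond between them and is the same product in both members. The remaining atoms form a furan, drawn with double bonds at C8-C6 and C2-C4 and a single bond at C6-C2. The hydrogen member gives unsubstituted furan. The 1,3-dioxolan-2-yl member gives a furan with the group on C8, a ring carbon bonded to the furan oxygen.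

Both kinds of energy rest on the geometries computed at B3LYP-D3(BJ)/def2-SVP, and the harmonic frequencies are computed there too; the level B3LYP-D3(BJ)/def2-SVP and the gas phase hold for every barrier here; a gap is called only where it is larger than 1.0 kcal/mol; a barrier means, for both members, the height above the reactant at its lowest located minimum; for the free energies every molecule counts as an ideal gas at 1 atm and 298.15 K. In electronic energy the calculation gives 32.3 kcal/mol for the hydrogen member and 34.3 kcal/mol for the 1,3-dioxolan-2-yl member: the two lie 2.0 kcal/mol apart, and the hydrogen member has the lower barrier. For the hydrogen member the barrier in free energy is 29.6 kcal/mol, for the 1,3-dioxolan-2-yl member it is 30.9 kcal/mol: the two lie 1.3 kcal/mol apart, and the hydrogen member has the lower barrier. With the change of the kind of energy the hydrogen member's barrier moves by -2.7 kcal/mol and the 1,3-dioxolan-2-yl member's by -3.4 kcal/mol; the gap between the two, counted as the 1,3-dioxolan-2-yl member's barrier less the hydrogen member's, changes from +2.0 kcal/mol to +1.3 kcal/mol, by 0.7 kcal/mol. Over 202 counted pairs, made of 157 reactions of this class, by size, the median move is 3.7 kcal/mol for a barrier and 0.2 kcal/mol for a gap, and eight gaps of ten move by 0.5 kcal/mol or less; the order that is called in electronic energy, in 95 pairs, stands in free energy in 82, is turned round in none and is too close to call in 13; the count holds this pair too. If a further pair of this class is in question, the estimate of the gap in free energy is the gap in electronic energy, to within 0.5 kcal/mol in eight cases of ten; against a gap's 0.2 kcal/mol, a barrier's own median move is 3.7 kcal/mol: twice as much or more; how true the harmonic treatment is lies outside these numbers. The gap of this pair moves by 0.7 kcal/mol, which lies beyond the 0.5 kcal/mol of eight in ten; and the order stands: the lower barrier is the hydrogen member's in electronic energy and in free energy.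

How often such an estimate holds was counted on some computed cases of the class; for further cases it may hold less often.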